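`C=CC[N+:9](=[CH2:3])[O-:2].CS[C:7]#[C:6]C`

The ring of five atoms in which the bonds change runs through O2, N9, C3, C7 and C6 in `C=CC[N+:9](=[CH2:3])[O-:2].CS[C:7]#[C:6]C>>C=CC[N:9]1[CH2:3][C:7](SC)=[C:6](C)[O:2]1`. The step drawn here, read from left to right, is a 1,3-dipolar cycloaddition of a nitrone to an alkyne. On the left stands the nitrone `C=CC[N+:9](=[CH2:3])[O-:2]`. Its nitrogen, N9, carries a formal positive charge and is joined by a double bond to the methylene carbon C3 and by a single bond to O2, which carries a formal negative charge; an allyl group is the third substituent on N9. Its partner is the alkyne `C[C:6]#[C:7]SC`, in which C7 and C6 are joined by a triple bond, with a methylthio group on C7, attached through sulfur, and a methyl group on C6. On the right stands the single cyclic molecule `C=CC[N:9]1[CH2:3][C:7](SC)=[C:6](C)[O:2]1`, which carries no formal charges. Two bonds are new in it. C3-C7 forms between the methylene carbon of the nitrone and the sulfur-bearing carbon of the alkyne. O2-C6 forms between the oxygen of the nitrone and the methyl-bearing carbon of the alkyne. C3-N9 drops to a single bond. C7-C6 drops to a double bond inside the new ring. Both reaction energies are taken between the separate, relaxed molecules of the two sides, the reactant side's energy being taken off the product side's; a single level serves throughout, B3LYP-D3(BJ)/def2-SVP in the gas phase, for geometries and harmonic frequencies too; throughout this class two molecules become one; each species counts as an ideal gas at 1 atm, 298.15 K. A correction of +17.7 kcal/mol leads from this step's reaction energy of -52.3 kcal/mol in electronic energy to -34.6 kcal/mol in free energy. By itself the entropy term is +15.1 kcal/mol: of two molecules' translation and rotation only one molecule's is left in the product; zero-point energy and thermal enthalpy make up the other +2.6 kcal/mol of the correction. Over 22,021 computed steps of every class in which two molecules become one (up to 28 non-hydrogen atoms), around a median of +18.1 kcal/mol, four in five of the corrections lie from +16.1 kcal/mol to +19.7 kcal/mol; without a class to go by, the estimate is the electronic reaction energy plus 18.1 kcal/mol, give or take 2.0 kcal/mol. That count is mostly of cycloadditions, though, and a whole class of any kind can lie outside its margin, often at about 15 kcal/mol. In this class by itself 422 steps are counted: a median correction of +16.9 kcal/mol, with four in five from +15.4 kcal/mol to +18.3 kcal/mol; this step lies inside that range. The reaction energy in free energy of a further step of this class is estimated by its electronic reaction energy plus 16.9 kcal/mol, the margin being 1.5 kcal/mol (how far that range reaches from its median); such a margin covers the correction alone and says nothing of how accurate either reaction energy is. This step by the coarser rule: -34.2 kcal/mol, against -34.6 kcal/mol from the calculation, a gap of 0.4 kcal/mol, inside that rule's margin of 2.0 kcal/mol. With the class known, -52.3 kcal/mol plus 16.9 kcal/mol comes to -35.4 kcal/mol, which leaves 0.8 kcal/mol to the computed -34.6 kcal/mol, inside the class's margin of 1.5 kcal/mol; here the coarser rule comes nearer.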